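`C/[N+:7]([CH2-:9])=[CH:3]/C#N.COC(=O)[CH:6]=[CH2:5]`

Bonds to make: C3-C6 and C9-C5, both new in `C/[N+:7]([CH2-:9])=[CH:3]/C#N.COC(=O)[CH:6]=[CH2:5]>>COC(=O)[C@H:6]1[C@@H:3](C#N)[N:7](C)[CH2:9][CH2:5]1`. The step drawn here, read from left to right, is a 1,3-dipolar cycloaddition of an azomethine ylide to an alkene. No bond is cut outright as drawn: C6-C5 drops to a single bond, and the double bond between nitrogen and the cyano-bearing carbon of the ylide is a single bond on the product side. Left side, first molecule: the ylide. N7 carries the formal plus charge and a methyl group, with a single bond to C9 and a double bond to C3. C9 is a methylene end with the formal minus charge. C3 holds one hydrogen and the cyano group. Left side, second molecule: methyl acrylate. C6 holds one hydrogen and the methyl ester group, and C5 is the methylene end of the alkene. Right side: one molecule, a saturated five-membered ring with one nitrogen and no formal charges. N7 is a neutral amine nitrogen with three single bonds. C3 and C6 are neighbouring stereocentres, each with its one hydrogen and its substituent, and both configurations are defined in the drawing. C9 and C5 are neighbouring ring methylene groups.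

By reaction energy is meant the difference between the separate, relaxed molecules of the two sides; electronic energies in the gas phase are used throughout; the geometries come from B3LYP-D3(BJ)/def2-SVP and stay the same at both levels. At M06-2X/def2-TZVP this step's reaction energy is -59.0 kcal/mol; at ωB97M-V/def2-TZVP it is -63.3 kcal/mol; the shift is -4.3 kcal/mol. In this class, with 449 steps counted, the shift has its median at -4.5 kcal/mol; -5.3 kcal/mol to -3.6 kcal/mol holds eight of ten; among those counted, this step lies inside that span. As to a further step of the class, the reaction energy at ωB97M-V/def2-TZVP is estimated as the one at M06-2X/def2-TZVP less 4.5 kcal/mol, with a margin of 0.9 kcal/mol, as far as that span reaches from the median; what the margin covers is the shift's spread among the counted steps, not the error of either level. Applied to this step, the rule turns -59.0 kcal/mol into -63.5 kcal/mol (less 4.5 kcal/mol); the calculation at ωB97M-V/def2-TZVP has -63.3 kcal/mol; 0.2 kcal/mol apart, inside the margin.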